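What changes, atom by atom, when this ring gives up carbon dioxide, and what can I carry from it to a further step of the same class?

Start from the groups on the reacting atoms in `C[n:9]1[n:1][c:6](-c2c(F)c(F)c(F)c(F)c2F)[o:8][c:3]1=O>>C[N-:9][N+:1]#[C:6]c1c(F)c(F)c(F)c(F)c1F.O=[C:3]=[O:8]`: a methyl group sits on N9, a phenyl ring bearing five fluorine atoms sits on C6, and C3 carries a carbonyl oxygen outside the ring.

As drawn, from left to right, this step is a loss of carbon dioxide from a 1,3,4-oxadiazol-2(3H)-one to a nitrile imine.

The reactant, `C[n:9]1[n:1][c:6](-c2c(F)c(F)c(F)c(F)c2F)[o:8][c:3]1=O`, is a five-membered ring whose members run N9, N1, C6, O8, C3 and back to N9, and it has no formal charges as drawn.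

On the product side stand two separate molecules. One is carbon dioxide, `O=[C:3]=[O:8]`, built from C3, O8 and the carbonyl oxygen. The other is the nitrile imine `C[N-:9][N+:1]#[C:6]c1c(F)c(F)c(F)c(F)c1F`, an open chain of C6, N1 and N9. It carries a formal positive charge on N1 and a formal negative charge on N9. In this chain, N9 has two neighbours, N1 and the methyl carbon, and C6 has two, N1 and a carbon of the fluorinated ring.

Two bonds are gone on the product side: C6-O8 breaks and N9-C3 breaks. These two cuts free the C3-O8 unit from the ring at both of its ends. No new bond joins atoms that stood apart in the reactant. Between atoms that stay joined, C3-O8 rises to a double bond, and C6-N1 is drawn double in the ring and triple in the chain.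

The geometries come from B3LYP-D3(BJ)/def2-SVP and stay the same at both levels; the energies are electronic, in the gas phase; reaction energies are differences between the separate, relaxed molecules of the two sides.

This step's reaction energy reads 45.7 kcal/mol at M06-2X/def2-TZVP and 47.6 kcal/mol at ωB97M-V/def2-TZVP; the shift is +1.9 kcal/mol.

Among the 111 steps counted for this class, the median shift is +2.5 kcal/mol, with eight of ten between +1.6 kcal/mol and +3.8 kcal/mol; this step is among those counted and lies inside that span.

With a further step of this class in hand, the reaction energy at ωB97M-V/def2-TZVP is estimated as the one at M06-2X/def2-TZVP plus 2.5 kcal/mol, usually to within 1.3 kcal/mol, as far as that span reaches from the median; that margin is on the change of level alone.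

For this step the rule yields 45.7 kcal/mol plus 2.5 kcal/mol, that is 48.2 kcal/mol, against 47.6 kcal/mol at ωB97M-V/def2-TZVP; the two values lie 0.6 kcal/mol apart, inside the margin.

How often such an estimate holds was counted on some computed cases of the class; for further cases it may hold less often.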